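`Cl[C:7]1=[CH:1]CC[CH:3]=[CH:9]1.O=C[CH:5]=[CH2:2]`

Let us start with the ring of six reacting atoms at the saddle point: C1, C7, C9, C3, C2 and C5. The diene `Cl[C:7]1=[CH:1]CC[CH:3]=[CH:9]1` brings C1, C7, C9 and C3, with the chlorine on C7. The alkene partner `O=C[CH:5]=[CH2:2]` brings C5, which bears the aldehyde group, and the methylene end C2. We read the changes off the drawn structures. C1-C5 forms and C3-C2 forms. C1-C7 drops to a single bond, C9-C3 drops to a single bond, and C5-C2 drops to a single bond. C7-C9 rises to a double bond. The product is the bicycle `O=C[C@H:5]1[C@H:1]2CC[C@H:3]([CH:9]=[C:7]2Cl)[CH2:2]1`, and the saddle point we have on the board is the exo one, with the diene s-cis.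

All structures, the saddle point and the minima on both sides, come from optimisation at B3LYP-D3(BJ)/def2-SVP; every other level is a single point on them. Now we need a convention for the energies: unless something else is named, an energy here is an electronic energy at B3LYP-D3(BJ)/def2-SVP in the gas phase, and a barrier is counted from the separated molecules.

What is open? How high is the barrier of this step, and by how much does its value differ when we go from the level of the geometries to each of the others?

We take the shifts level by level, beginning with the same functional name and the other basis set. Set against B3LYP-D3(BJ)/def2-SVP, B3LYP-D3(BJ)/def2-TZVP//B3LYP-D3(BJ)/def2-SVP raises the barrier, counted from the separated molecules, by 4.5 kcal/mol, both in electronic energy in the gas phase. Next on the board, set against B3LYP-D3(BJ)/def2-SVP, M06-2X/6-311+G(d,p)//B3LYP-D3(BJ)/def2-SVP raises the barrier, counted from the separated molecules, by 5.3 kcal/mol, both in electronic energy in the gas phase. Then, set against B3LYP-D3(BJ)/def2-SVP, ωB97M-V/def2-TZVP//B3LYP-D3(BJ)/def2-SVP raises the barrier, counted from the separated molecules, by 8.2 kcal/mol, both in electronic energy in the gas phase. For the fourth of them, set against B3LYP-D3(BJ)/def2-SVP, ωB97X-D/6-311+G(d,p)//B3LYP-D3(BJ)/def2-SVP raises the barrier, counted from the separated molecules, by 7.6 kcal/mol, both in electronic energy in the gas phase. And for the fifth, set against B3LYP-D3(BJ)/def2-SVP, ωB97X-D/def2-TZVP//B3LYP-D3(BJ)/def2-SVP raises the barrier, counted from the separated molecules, by 9.2 kcal/mol, both in electronic energy in the gas phase.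

Now we write the barriers themselves in one line, in that same order: keeping the structures of the saddle point and of the minima on both sides as B3LYP-D3(BJ)/def2-SVP gave them, the barrier in electronic energy above the separated molecules in the gas phase is 10.0 kcal/mol at B3LYP-D3(BJ)/def2-SVP, 14.6 kcal/mol at B3LYP-D3(BJ)/def2-TZVP, 15.3 kcal/mol at M06-2X/6-311+G(d,p), 18.3 kcal/mol at ωB97M-V/def2-TZVP, 17.6 kcal/mol at ωB97X-D/6-311+G(d,p) and 19.3 kcal/mol at ωB97X-D/def2-TZVP.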